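Take the methoxy member as drawn, `CO[C:7]1=[CH:9][CH:5]=[CH:8]C1.FC(F)C[CH:2]=[O:6]>>CO[C@:7]12C[C@H:8]([CH:5]=[CH:9]1)[O:6][C@@H:2]2CC(F)F`. Two bonds have to form, C7-C2 and C8-O6, and they close a ring of six atoms at the transition state, running through C7, C9, C5, C8, O6 and C2. One of the new bonds joins carbon to carbon and the other joins carbon to oxygen. The multiple bonds have to rearrange as well: C2-O6 drops to a single bond, C7-C9 and C5-C8 each drop to a single bond, and C9-C5 rises to a double bond.

The aldehyde `[O:6]=[CH:2]CC(F)F` supplies C2 and O6, and it is the same partner in all four members. Its chain, ending in two fluorines, stays on C2 and lies outside the ring that closes. The diene supplies the other four atoms of that ring: C7 and C8 are its ends, C9 and C5 stand between them, and an unlabelled methylene carbon completes the five-membered ring between C8 and C7. The product `CO[C@@:7]12[CH:9]=[CH:5][C@@H:8](C1)[O:6][C@@H:2]2CC(F)F` keeps that methylene carbon as a bridge between C7 and C8, with C9-C5 as the remaining carbon-carbon double bond.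

What differs from member to member is the one group on C7, the atom that takes the new bond to C2. The diene is `CO[C:7]1=[CH:9][CH:5]=[CH:8]C1` in the methoxy member, `C[C:7]1=[CH:9][CH:5]=[CH:8]C1` in the methyl member, `Cl[C:7]1=[CH:9][CH:5]=[CH:8]C1` in the chloro member and `CC[C:7]1=[CH:9][CH:5]=[CH:8]C1` in the ethyl member. By the atom bound to C7, the drawings fall into three groups: carbon in the methyl and ethyl members, oxygen in the methoxy member, chlorine in the chloro member. The ethyl group differs from the methyl group by one carbon, placed two bonds away from C7. In every member the varied group stands directly on a reacting atom, and C8 carries a hydrogen.

Several questions are open here. How high is the barrier in each member? Does any other quantity change from member to member along with it? How far has each new bond come at the transition state?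

Here the level is ωB97M-V/def2-TZVP//B3LYP-D3(BJ)/def2-SVP in the gas phase, energies are told in electronic energy and a barrier is measured from the separated molecules, save where something else is named.

Now the barriers. In rising order of the barrier in electronic energy above the separated molecules at ωB97M-V/def2-TZVP//B3LYP-D3(BJ)/def2-SVP in the gas phase: the chloro member, 18.5 kcal/mol, and the ethyl member, 18.9 kcal/mol, and the methyl member, 18.9 kcal/mol, about the same; the methoxy member, 20.9 kcal/mol. Between them, the members span a range of 2.4 kcal/mol between the lowest and the highest value of the barrier in electronic energy above the separated molecules at ωB97M-V/def2-TZVP//B3LYP-D3(BJ)/def2-SVP in the gas phase in the series.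

Does the reaction energy change from member to member along with the barrier? In rising order of the reaction energy in electronic energy between the separate, relaxed molecules of the two sides at ωB97M-V/def2-TZVP//B3LYP-D3(BJ)/def2-SVP in the gas phase: the chloro member, -15.2 kcal/mol, and the methyl member, -14.6 kcal/mol, and the ethyl member, -14.2 kcal/mol, about the same; the methoxy member, -10.4 kcal/mol.

Charges and bond orders come next, and bond orders are Wiberg bond orders in the IAO basis and charges are IAO charges, at B3LYP-D3(BJ)/def2-SVP. What charge does C7, the atom bearing the group, carry at the saddle point? In rising order of the charge on C7 at the transition state: the chloro member, -0.02 e; the ethyl member, 0.01 e, and the methyl member, 0.01 e, about the same; the methoxy member, 0.19 e. At C2, the other end of that forming bond, the calculation finds a charge of 0.13 e on C2 at the transition state of the methoxy member and a charge of 0.14 e on C2 at the transition state of the methyl member; the remaining two members show a charge of 0.15 e on C2 at the transition state of the chloro member and a charge of 0.14 e on C2 at the transition state of the ethyl member.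

How far apart do C7 and C2 stand at that point? The optimised structures have a C7-C2 distance of 1.97 Å at the transition state of the methoxy member and a C7-C2 distance of 1.95 Å at the transition state of the methyl member; the remaining two structures have a C7-C2 distance of 1.95 Å at the transition state of the chloro member and a C7-C2 distance of 1.95 Å at the transition state of the ethyl member.

Which of the two new bonds has come further? C7-C2 stands at 54% of its change in bond order at the transition state of the methyl member, while C8-O6 stands at 37% of its change in bond order. At the transition state of the methyl member, C8-O6 is less advanced than C7-C2. C7-C2 stands at 55% of its change in bond order at the transition state of the ethyl member, while C8-O6 stands at 37% of its change in bond order. At the transition state of the ethyl member, C8-O6 is less advanced than C7-C2. Turning to the group with oxygen on C7, C7-C2 stands at 52% of its change in bond order at the transition state of the methoxy member, and C8-O6 stands at 38% of its change in bond order. With chlorine on C7, C7-C2 stands at 53% of its change in bond order at the transition state of the chloro member, and C8-O6 stands at 36% of its change in bond order.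

Where along the path does the saddle point lie? The transition state is central in all four members.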